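How high is the barrier to turning the amide in this molecule? Here is the drawing: `c1c2cc(OC)ccc2[s:4][c:5]1[C:1](=[O:7])[N:3]([CH3:2])[CH2:6]c1ccccc1F`. The carbonyl carbon C1 hangs on C5 of a thiophene ring, with S4 beside C5, and that ring is fused to a benzene ring carrying a methoxy group. N3 carries the methyl C2 and a benzyl arm through C6, with fluorine on the ring carbon next to the one bearing that arm. The moving part is C1-N3. No bond forms or breaks: this is a rotation around the bond from carbon to nitrogen of a tertiary amide. All the numbers further down share one origin. The geometries and energies stem from a neural network potential, OrbMol v2.

The forecaster began with the axis: the nitrogen lone pair donated into the carbonyl, and the twist had to break that overlap, leaving N3 pyramidal and the bond much like a true single bond. The forecaster then reasoned that the electron-rich fused rings at C5 competed with the nitrogen for the carbonyl, which pulled the barrier below that of a simple aliphatic amide. Strain in the starting form seemed to help only a little, as the forecaster saw the methyl C2 facing the ring and the benzyl C6 lying beside O7, a fairly relaxed arrangement. The forecaster pictured the fluorobenzyl group swinging out of the way, perhaps touching the heteroaryl ring lightly. The start and end forms were judged to lie very near each other in energy, and the forecaster took the path to run through the lower of the possible saddles.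

Now for the calculation. Energies are gas-phase electronic energy, measured from the starting minimum, unless noted. The calculation shows a barrier of 10.3 kcal/mol in electronic energy. The path began from a single initial conformer. Alongside it stands a free energy barrier of 10.8 kcal/mol at 298 K (Grimme's treatment of low modes). Set against the forecast, the verdict reads this way: on the barrier in electronic energy the forecaster offered 15.0 kcal/mol, which is 4.7 kcal/mol too high. The forms on either side of the saddle point compare as follows. End minus start is 0.7 kcal/mol in electronic energy, too little to call one the lower. In free energy at 298 K the end lies at 0.9 kcal/mol against the start. The potential approximates ωB97M-V in def2-TZVPD.

Now follow the atoms around the axis, starting with the groups on N3. The side of O7 is held by C6 before the turn and by C2 after the turn. The torsions trace the swing. Before the turn the torsion O7-C1-N3-C2 is about 165°, at the saddle point 61°, after the turn about 0°. The torsion angle O7-C1-N3-C6 reads -62° at the saddle point, against about -10° before the turn and about -155° after the turn. At the saddle point both groups on N3 lean toward O7, one on each face of the carbonyl plane. Then comes the axis itself. Before the turn C1-N3 is 1.36 Å, at the saddle point 1.44 Å, after the turn 1.37 Å. For the axis at the saddle point the guess, 1.44 Å, equals what was computed. The nitrogen and the carbonyl come next. The sum of the three bond angles at N3 is 360° before the turn, about 330° at the transition state and 355° after the turn. Before the turn C1-O7 is 1.22 Å, at the saddle point 1.21 Å, after the turn 1.22 Å. Beyond the axis, the motion spreads along the molecule. The group joined through C5-C1 turns as well. The departure from flat about C5-C1 runs from about 50° through about 0° at the saddle point to about 50°. N3-C6 turns as well on the way. A last note on the search follows. Just one of the two ways over the top was followed.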